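`CC(=O)N[c:1]1o[cH:2][cH:8][cH:6]1.C[N:5]=[O:9]>>CC(=O)N[C@:1]12O[C@H:2]([CH:8]=[CH:6]1)[O:9][N:5]2C`

`CC[c:1]1o[cH:2][cH:8][cH:6]1.C[N:5]=[O:9]>>CC[C@@:1]12O[C@@H:2]([CH:8]=[CH:6]1)[O:9][N:5]2C`

The two reactions shown share their class: either one, taken from left to right as drawn, is a hetero-Diels-Alder reaction of a diene with a heterodienophile.

The one change between the two structures: the acetamido member carries an acetamido group on C1 of the furan, and the ethyl member carries an ethyl group on that carbon. On the left-hand side of each reaction stand two molecules: that substituted furan and nitrosomethane, whose nitrogen N5 bears a methyl group and is double-bonded to O9. On the right-hand side stands one bicyclic molecule. In both members the new bonds are C1-N5 and C2-O9, so two bonds form and the N5-O9 unit links the furan carbons C1 and C2. No link between atoms is lost. C1-C6 and C8-C2, double in the furan, each drop to a single bond, and N5-O9 drops to a single bond as well. C6-C8 rises to a double bond. A six-membered ring now runs through C1, C6, C8, C2, O9 and N5, and the furan oxygen forms a one-atom bridge between C1 and C2. On both sides the changed group sits on C1 itself, one of the atoms whose bonds change.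

Lower means more negative or less positive, and a lower member is named only where the two differ by more than 1.0 kcal/mol; both reaction energies are defined alike: the difference between the separate, relaxed molecules of the two sides, with the left-hand side subtracted; the four reaction energies are electronic energies, computed at B3LYP-D3(BJ)/def2-SVP; reactants and products keep their gas-phase structures, and the solvent model is applied to these in a single-point calculation.

The reaction energies in the gas phase are -4.9 kcal/mol (the acetamido member) and -3.8 kcal/mol (the ethyl member); the acetamido member's reaction energy is the lower of the two, by 1.1 kcal/mol.

In a conductor-like polarizable continuum model of acetonitrile the acetamido member shows a reaction energy of -4.0 kcal/mol, the ethyl member one of -4.3 kcal/mol; neither is named as the lower, since 0.3 kcal/mol is too close to call.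

Subtracting the acetamido member's reaction energy from the ethyl member's gives the energy of a formal exchange: the ethyl member's reaction forwards, the acetamido member's backwards.

The acetamido member's reaction energy shifts by +0.9 kcal/mol between the gas phase and the conductor-like model of acetonitrile; the ethyl member's shifts by -0.5 kcal/mol; the difference was +1.1 kcal/mol and becomes -0.3 kcal/mol: a change of 1.4 kcal/mol.

Within the class (479 counted pairs from 470 reactions), a reaction energy shifts by 2.1 kcal/mol in the median, a difference by 0.6 kcal/mol (sizes only); eight in ten differences change by 1.3 kcal/mol at most; 337 pairs can be ranked in the gas phase, and in the conductor-like model of acetonitrile the ranking is unchanged in 318, reversed in 1 and lost, as too close, in 18; that count includes this pair.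

For one more pair from the class, take the difference as it stands in the gas phase and use that value in the conductor-like model of acetonitrile: eight pairs out of ten stay within 1.3 kcal/mol; of the 337 ranked pairs the ranking survives in 318; one reaction energy alone shifts by 2.1 kcal/mol in the median, at least double the 0.6 kcal/mol of a difference; the counts compare one setting with the other and give no verdict on the continuum model.

Held against that rule, this pair's difference changes by 1.4 kcal/mol, outside the rule's 1.3 kcal/mol; in the gas phase the lower reaction energy belongs to the acetamido member; in the conductor-like model of acetonitrile the call is too close.

How often such an estimate holds was counted on some computed cases of the class; for further cases it may hold less often.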